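I start with what flanks the single bond between the rings. On one side lies a benzene ring. On the other lies a six-membered ring with two adjacent nitrogens, fused to a five-membered pyrrole ring. Here is the whole molecule: `CCOc1ccc(-n2c(C)c3c(C)n[n:7][c:2](-[c:3]4[c:1]([Cl:5])ccc[cH:8]4)[c:6]3c2[CH3:4])cc1`. Coordinates and energies were produced by the neural network potential OrbMol v2. I follow the bond C3-C2 and leave the rest of the skeleton aside. The motion is the passage of two linked aromatic rings through a common plane. Now I read the four atoms that flank that bond. Around C3-C2, C6 belongs to a fused ring, N7 is bare, C1 bears a chlorine and C8 bears a hydrogen. I walk on from C6 to the next pyrrole carbon, and a methyl group sits there. H4 is one hydrogen of that methyl group. H8 is the hydrogen on C8. The pyrrole nitrogen carries a second benzene ring, with an ethoxy group at its far end. That ring lies well away from the bond I am following. Two further methyl groups sit on the fused rings, also away from it. Going through the plane brings C1 past N7 and C8 past C6.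

The drawing leaves me with questions. How far do the two ring planes swing? How tight do the contacts get at each edge? Does the bond C3-C2 stretch on the way through? What does the passage cost? Do the two ends differ in energy?

The potential mimics ωB97M-V in def2-TZVPD. I take the shape first, at the three points. The angle between the two ring planes moves from about 65° through 13° at the saddle point to about 65°. The torsion C1-C3-C2-C6 measures 164° in the transition structure. I turn to the edge with the chlorine. Where C1 passes N7, Cl5···N7 closes to 2.81 Å at the saddle. I cross to the other edge, with the methyl group. Where C8 passes C6, the nearest approach is H8···H4 at 1.93 Å. I check the bond itself and the angle beside it. C3-C2 is 1.49 Å in the first minimum, 1.50 Å at the transition state and 1.49 Å in the second minimum. The angle C1-C3-C2 reads 125° in the transition state, against 123° in the first minimum and 123° in the second minimum. That completes the geometry, and I move to the energies. Gas-phase electronic energy is meant, measured from the first minimum. The passage costs a barrier of 18.6 kcal/mol. The path began from one starting conformer. I compare the two ends of the path. The end minus the start is 0.1 kcal/mol, too little to call one the lower. That finishes the route I walked. The passage with C1 facing C6 was not computed.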